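A: The forecaster's first look fell on this drawing: `C1[CH2:6][C@]2(c3onc(-c4ccncc4)n3)C(C)([C@H]1CC2=O)C.c12C([N:8]([O:2])C(c2cccc1)=O)=O>>CC1([C@@H]2C[CH:6][C@@]1(c1onc(n1)-c1ccncc1)C(C2)=O)C.[OH:2][N:8]1C(=O)c2ccccc2C1=O`. It reasoned that O2, the oxygen radical, should remove H6 from the secondary ring carbon C6. The forecaster was shown the structures, the changing bonds, the method and what was asked, but no number.

B: And the class of the step?

A: The drawing shows a hydrogen atom transfer to the phthalimide N-oxyl radical.

B: What did the forecaster make of the energy balance?

A: The forecaster judged that the new H6-O2 bond in the hydroxy imide would be fairly weak. It expected C6-H6 on the bicyclic frame to be strong. The forecaster also thought that the frame would resist planarisation at the radical centre. The step should be unfavourable on those counts.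

B: And how would C6 be helped by its neighbours?

A: The forecaster reasoned that C6 would gain little stabilisation from them. It argued that a saturated carbon would separate the radical centre from the ketone and the oxadiazole ring. Those groups were expected to withdraw electron density through the frame. That should leave C6-H6 less hydridic and a poor partner for an electrophilic oxyl. The forecaster also assumed that the two partners would give up some of their mutual binding on reaching the transition state. It therefore expected a barrier somewhat above that of a simple unactivated cycloalkane.

B: What look did it give the transition state?

A: The forecaster inferred from the unfavourable balance that the transition state would be late. It pictured H6 closer to O2 than a symmetric transfer would place it.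

B: Now the calculation. On what footing do the energies stand?

A: For everything that comes next, energies are gas-phase electronic energy, measured from the complex of the two partners. Both geometries and energies were produced by the neural network potential OrbMol v2. The potential was fitted to ωB97M-V with def2-TZVPD. Every electronic energy carries a correction from a small network trained on like steps at the potential's target DFT level.

B: How high does the barrier lie?

A: The calculation returns an activation barrier of 30.6 kcal/mol. The blind guess of 19.0 kcal/mol for the barrier lay 11.6 kcal/mol too low. One conformer and arrangement of the partners was followed, and a lower one may exist.

B: And the balance of the step?

A: The step comes with an 18.3 kcal/mol reaction energy between the two end minima, with the products together as one complex.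

B: What about the bond between N8 and O2 in the oxyl?

A: N8-O2 has N8-O2 of length 1.25 Å at the path's reactant end, then an N8-O2 distance of 1.33 Å at the saddle point, and then an N8-O2 distance of 1.37 Å at the end of the path.

B: Now the bond that breaks.

A: The substrate has a C6-H6 length of 1.09 Å at the reactant end, and the transition state has C6-H6 at 1.38 Å in the transition state. The forecast of 1.33 Å for C6-H6 proved 0.05 Å too short.

B: And the bond that forms?

A: The product side has H6-O2 measuring 0.98 Å at the product end, and the transition state has H6-O2 of length 1.17 Å in the transition structure. The forecast of 1.20 Å for H6-O2 lay 0.03 Å too long. The electronic energies include no zero-point energy, while a hydrogen moves in this step.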